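How high is the barrier of the step `CN(C)/[CH:4]=[CH:1]/[CH:3]=[CH2:2].FC[CH:6]=[O:7]>>CN(C)[C@H:4]1[CH:1]=[CH:3][CH2:2][O:7][C@H:6]1CF` at each level of theory applied to its optimised structures?

Two new bonds have to be made: C4-C6 and C2-O7. No bond breaks outright. Instead, C6-O7 drops to a single bond, as do C4-C1 and C3-C2, while C1-C3 rises to a double bond. The product is a six-membered ring of C4, C1, C3, C2, O7 and C6, with the dimethylamino group on C4 and the fluoromethyl group on C6. As drawn, from left to right, this step is a hetero-Diels-Alder reaction of a diene with a heterodienophile. At the saddle point the reacting atoms form a ring of six atoms, and the transition state is endo. The saddle point and the minima on both sides were optimised at B3LYP-D3(BJ)/def2-SVP in gas phase, and every other level here is a single point on those geometries.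

How high is the barrier at the geometry's own level? What do the other levels give for this saddle point? What reaction energy belongs to each? By how much does each barrier differ from the first?

In what follows, energies are given in electronic energy at B3LYP-D3(BJ)/def2-SVP in the gas phase and a barrier is counted from the separated molecules, unless something else is named. The step has to pass a barrier that comes to 20.0 kcal/mol in electronic energy above the separated molecules at B3LYP-D3(BJ)/def2-SVP in the gas phase. With the dispersion term left off, the calculation gives a barrier that comes to 29.1 kcal/mol in electronic energy above the separated molecules at B3LYP/def2-SVP//B3LYP-D3(BJ)/def2-SVP in the gas phase. A change of basis set brings a barrier that comes to 18.9 kcal/mol in electronic energy above the separated molecules at B3LYP-D3(BJ)/6-31G(d)//B3LYP-D3(BJ)/def2-SVP in the gas phase. Another functional, on the original basis set, yields a barrier that comes to 18.1 kcal/mol in electronic energy above the separated molecules at PBE0-D3(BJ)/def2-SVP//B3LYP-D3(BJ)/def2-SVP in the gas phase. That functional with a second basis set shows a barrier that comes to 22.8 kcal/mol in electronic energy above the separated molecules at PBE0-D3(BJ)/def2-TZVP//B3LYP-D3(BJ)/def2-SVP in the gas phase. A third functional completes the series with a barrier that comes to 26.8 kcal/mol in electronic energy above the separated molecules at ωB97M-V/def2-TZVP//B3LYP-D3(BJ)/def2-SVP in the gas phase.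

Now the reaction energies, in the same sequence of levels. The step has a reaction energy that comes to -20.4 kcal/mol in electronic energy between the separate, relaxed molecules of the two sides at B3LYP-D3(BJ)/def2-SVP in the gas phase. With the dispersion term left off, the figure is a reaction energy that comes to -11.9 kcal/mol in electronic energy between the separate, relaxed molecules of the two sides at B3LYP/def2-SVP//B3LYP-D3(BJ)/def2-SVP in the gas phase. The change of basis set brings a reaction energy that comes to -21.2 kcal/mol in electronic energy between the separate, relaxed molecules of the two sides at B3LYP-D3(BJ)/6-31G(d)//B3LYP-D3(BJ)/def2-SVP in the gas phase. The second functional yields a reaction energy that comes to -28.0 kcal/mol in electronic energy between the separate, relaxed molecules of the two sides at PBE0-D3(BJ)/def2-SVP//B3LYP-D3(BJ)/def2-SVP in the gas phase. With its second basis set it shows a reaction energy that comes to -21.4 kcal/mol in electronic energy between the separate, relaxed molecules of the two sides at PBE0-D3(BJ)/def2-TZVP//B3LYP-D3(BJ)/def2-SVP in the gas phase. The third functional has a reaction energy that comes to -21.7 kcal/mol in electronic energy between the separate, relaxed molecules of the two sides at ωB97M-V/def2-TZVP//B3LYP-D3(BJ)/def2-SVP in the gas phase.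

That leaves the differences in the barrier, taken against the geometry's own level. The dispersion term comes first: at B3LYP-D3(BJ)/def2-SVP, in electronic energy, the D3(BJ) dispersion term lowers the barrier, counted from the separated molecules, by 9.1 kcal/mol. For the change of functional on the original basis set, from B3LYP-D3(BJ)/def2-SVP to PBE0-D3(BJ)/def2-SVP//B3LYP-D3(BJ)/def2-SVP the barrier, counted from the separated molecules, falls by 1.9 kcal/mol; both barriers are in electronic energy in the gas phase. With the second basis set, from B3LYP-D3(BJ)/def2-SVP to PBE0-D3(BJ)/def2-TZVP//B3LYP-D3(BJ)/def2-SVP the barrier, counted from the separated molecules, rises by 2.8 kcal/mol; both barriers are in electronic energy in the gas phase. For the third functional, from B3LYP-D3(BJ)/def2-SVP to ωB97M-V/def2-TZVP//B3LYP-D3(BJ)/def2-SVP the barrier, counted from the separated molecules, rises by 6.8 kcal/mol; both barriers are in electronic energy in the gas phase.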